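`FC(F)(F)[C:4]([CH:9]=[CH2:5])=[O:2].C[C:1](c1c(F)c(F)c(F)c(F)c1F)=[CH2:8]`

I start with what is drawn. C4 carries a trifluoromethyl group and the carbonyl oxygen O2. C4 is also joined to C9, and C9 is double-bonded to the methylene end C5. On the other molecule, C1 carries a methyl group and a pentafluorophenyl ring. C1 is double-bonded to the methylene end C8. That gives me the reaction: `FC(F)(F)[C:4]([CH:9]=[CH2:5])=[O:2].C[C:1](c1c(F)c(F)c(F)c(F)c1F)=[CH2:8]>>C[C@:1]1(c2c(F)c(F)c(F)c(F)c2F)[O:2][C:4](C(F)(F)F)=[CH:9][CH2:5][CH2:8]1`.

As drawn, from left to right, this step is a hetero-Diels-Alder reaction of a heterodiene with an alkene.

Now I count bonds. Two bonds form: C5-C8 and O2-C1. C4-O2 drops to a single bond. C5-C9 drops to a single bond. C8-C1 drops to a single bond. C9-C4 rises to a double bond. The product has a ring of six atoms, and O2 is one of them.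

How high should the climb be? The forecaster reasoned that the trifluoromethyl group would make the heterodiene a good electron acceptor. It thought that the pentafluorophenyl ring would leave the alkene a less ideal partner. The forecaster judged that a weakly activated alkene and a forming quaternary centre would push the barrier up.

How far down should the step go? The step should run clearly downhill. The forecaster reasoned that two pi bonds would be traded for two sigma bonds and a ring. It thought that the new quaternary carbon beside the fluorinated ring would cut the energy released. It thought that lost conjugation between the aryl ring and the alkene would cut it too.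

Now I need an energy. Energies are given in electronic energy at ωB97M-V/def2-TZVP//B3LYP-D3(BJ)/def2-SVP in the gas phase and a barrier is counted from the separated molecules, unless something else is named. The calculation arrives at a 16.9 kcal/mol barrier in electronic energy above the separated molecules at ωB97M-V/def2-TZVP//B3LYP-D3(BJ)/def2-SVP in the gas phase. The blind forecast of 22.0 kcal/mol for the barrier in electronic energy above the separated molecules at ωB97M-V/def2-TZVP//B3LYP-D3(BJ)/def2-SVP in the gas phase was 5.1 kcal/mol too high.

Where do I count from? I have used the separated molecules so far. The complex is my other zero, and from there I get a 21.6 kcal/mol barrier in electronic energy above the complex of the two partners at ωB97M-V/def2-TZVP//B3LYP-D3(BJ)/def2-SVP in the gas phase. I also want the distance between the two zeros. Counted from the complex of the two partners the barrier in electronic energy at B3LYP-D3(BJ)/def2-SVP in the gas phase is 8.2 kcal/mol higher than counted from the separated molecules. Keep basis-set superposition in mind: with a double-zeta basis, partners that sit close use each other's basis functions, so the complex and the saddle point both come out a few kcal/mol too low relative to the separated molecules.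

Now I keep the geometries and swap the level. On the geometries optimised at B3LYP-D3(BJ)/def2-SVP, the saddle point's and those of the minima on both sides, the barrier in electronic energy above the separated molecules in the gas phase comes to 7.6 kcal/mol at B3LYP-D3(BJ)/def2-SVP, 16.9 kcal/mol at B3LYP/6-31G(d), 13.2 kcal/mol at B3LYP-D3(BJ)/def2-TZVP, 17.8 kcal/mol at ωB97X-D/def2-TZVP and 16.9 kcal/mol at ωB97M-V/def2-TZVP. I take the shifts one at a time. With B3LYP-D3(BJ)/def2-SVP as the reference, B3LYP/6-31G(d)//B3LYP-D3(BJ)/def2-SVP gives a barrier, counted from the separated molecules, that is 9.3 kcal/mol higher, in electronic energy in the gas phase. Next, with B3LYP-D3(BJ)/def2-SVP as the reference, B3LYP-D3(BJ)/def2-TZVP//B3LYP-D3(BJ)/def2-SVP gives a barrier, counted from the separated molecules, that is 5.6 kcal/mol higher, in electronic energy in the gas phase. Then, with B3LYP-D3(BJ)/def2-SVP as the reference, ωB97X-D/def2-TZVP//B3LYP-D3(BJ)/def2-SVP gives a barrier, counted from the separated molecules, that is 10.2 kcal/mol higher, in electronic energy in the gas phase.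

Where does the step lead? The path ends with a reaction energy of -27.8 kcal/mol in electronic energy between the minima at the two ends of the path at ωB97M-V/def2-TZVP//B3LYP-D3(BJ)/def2-SVP in the gas phase. I also have a reaction energy of -25.2 kcal/mol in electronic energy between the minima at the two ends of the path at B3LYP-D3(BJ)/def2-SVP in the gas phase. The separate molecules show a reaction energy of -32.7 kcal/mol in electronic energy between the separate, relaxed molecules of the two sides at ωB97M-V/def2-TZVP//B3LYP-D3(BJ)/def2-SVP in the gas phase. The blind forecast of -17.0 kcal/mol for the reaction energy in electronic energy between the separate, relaxed molecules of the two sides at ωB97M-V/def2-TZVP//B3LYP-D3(BJ)/def2-SVP in the gas phase was 15.7 kcal/mol too high.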